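`Fc1c(F)c(F)c([C@@H:2]([CH3:5])[O:6][CH:7]=[O:8])c(F)c1F`

The bonds at issue are H5-O8, H5-C5 and C2-O6, in the step `Fc1c(F)c(F)c([C@@H:2]([CH3:5])[O:6][CH:7]=[O:8])c(F)c1F>>Fc1c(F)c(F)c([CH:2]=[CH2:5])c(F)c1F.[O:6]=[CH:7][OH:8]`. The step drawn here, read from left to right, is an ester pyrolysis (syn elimination of an acid from a carboxylic or carbonic ester). The left side holds one molecule, `[CH3:5][C@@H:2]([O:6][CH:7]=[O:8])c1c(F)c(F)c(F)c(F)c1F`, a formate ester. O6 is its alkoxy oxygen, C7 its formyl carbon and O8 its carbonyl oxygen. The alkyl part of the ester is a two-carbon unit: C2 is the carbon bonded to O6, and C5 is the methyl carbon on C2, with H5 as one of its three hydrogens. C2 also carries one hydrogen and a benzene ring with fluorine on all five remaining positions, and it is a stereocentre as drawn. C7 carries one hydrogen and no carbon group. The right side holds two molecules. `[CH2:5]=[CH:2]c1c(F)c(F)c(F)c(F)c1F` is pentafluorostyrene, built from C2, C5 and the fluorinated ring, and `[O:6]=[CH:7][OH:8]` is formic acid, built from O6, C7, O8 and H5. One bond is new on the product side: H5-O8, which makes O8 the hydroxyl oxygen of the acid. Two bonds are gone: H5-C5 and C2-O6. C5-C2 rises to a double bond, and the stereocentre at C2 is lost. O6-C7 rises to a double bond, which makes O6 the carbonyl oxygen of the acid, and C7-O8 drops to a single bond. At the transition state the reacting atoms C2, C5, H5, O8, C7 and O6 form a ring of six atoms. A single level serves throughout, B3LYP-D3(BJ)/def2-SVP in the gas phase, for geometries and harmonic frequencies too; throughout this class one molecule becomes two; both reaction energies are taken between the separate, relaxed molecules of the two sides, the reactant side's energy being taken off the product side's; 298.15 K, every species an ideal gas at 1 atm. This step's reaction energy is 18.7 kcal/mol in electronic energy and 4.1 kcal/mol in free energy: a correction of -14.6 kcal/mol. One molecule ends as two, so vibration has turned into free motion: the entropy term alone comes to -12.6 kcal/mol; the rest of the correction, -2.0 kcal/mol, is zero-point energy and thermal enthalpy. Leaving the class aside and counting all 8,144 computed steps in which one molecule becomes two, none larger than 24 non-hydrogen atoms, -15.1 kcal/mol is the median correction, and from -17.1 kcal/mol to -13.3 kcal/mol lie four in five; without a class to go by, the estimate is the electronic reaction energy less 15.1 kcal/mol, give or take 2.0 kcal/mol. That margin comes from the steps counted, most of which lose a small molecule, and does not hold for every class: many steps that split a molecule take off about 18 kcal/mol. -14.9 kcal/mol is the median correction of 226 counted steps of this one class; four in five of them lie from -15.9 kcal/mol to -14.0 kcal/mol; this step's own correction lies inside that range. With the class known, take 14.9 kcal/mol off a further step's electronic reaction energy to get the one in free energy, with a margin of 1.0 kcal/mol (how far that range reaches from its median); such a margin covers the correction alone and says nothing of how accurate either reaction energy is. Here the rule by the count of molecules yields 3.6 kcal/mol and the calculation 4.1 kcal/mol: a gap of 0.5 kcal/mol, inside that rule's margin of 2.0 kcal/mol. By the class's median, 18.7 kcal/mol less 14.9 kcal/mol, the estimate for this step is 3.8 kcal/mol: a gap of 0.3 kcal/mol to the computed 4.1 kcal/mol, inside the class's margin of 1.0 kcal/mol; of the two the class's rule lands nearer.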